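Which bonds must be made and broken when the two molecules of `[CH2:4]=[N+:3]=[N-:7].C/[N:2]=[CH:5]/CC(F)(F)F>>C[N:2]1[N:7]=[N:3][CH2:4][C@@H:5]1CC(F)(F)F` combine, and what stands at the reacting atoms? Two bonds have to be made, C4-C5 and N7-N2, and no pair of bonded atoms comes apart outright. C4-N3 drops to a single bond, and C5-N2 drops to a single bond. As drawn, from left to right, this step is a 1,3-dipolar cycloaddition of a diazo compound to an imine. On the left stand two neutral molecules. The diazo compound `[CH2:4]=[N+:3]=[N-:7]` is a chain of three heavy atoms, C4, N3 and N7: C4 carries two hydrogens, N3 in the middle bears a formal positive charge, and the terminal N7 bears a formal negative charge. The imine `C/[N:2]=[CH:5]/CC(F)(F)F` has its double bond between N2 and C5. N2 carries a methyl group, and C5 carries one hydrogen and a methylene group that bears a trifluoromethyl group. On the right stands one molecule, `C[N:2]1[N:7]=[N:3][CH2:4][C@@H:5]1CC(F)(F)F`, a triazoline with a five-membered ring of N2, N7, N3, C4 and C5, in which a double bond joins N3 and N7. Neither formal charge remains there. C5 is a stereocentre, drawn as one enantiomer. Reaction energies are differences between the separate, relaxed molecules of the two sides; all energies are electronic energies in the gas phase; both levels are run on one set of geometries, from B3LYP-D3(BJ)/def2-SVP. The reaction energy of this step is -27.1 kcal/mol at B3LYP-D3(BJ)/def2-SVP, -28.6 kcal/mol at ωB97M-V/def2-TZVP; that is a shift of -1.5 kcal/mol. Among the 68 steps counted for this class, the same change of level shifts the reaction energy by -2.1 kcal/mol in the median, by -3.3 kcal/mol to -1.1 kcal/mol in eight of ten; this step is among those counted and lies inside that span. Given a further step of the class, take 2.1 kcal/mol off the value at B3LYP-D3(BJ)/def2-SVP, and the result estimates that step's reaction energy at ωB97M-V/def2-TZVP, allowing 1.2 kcal/mol, as far as that span reaches from the median; the margin tells how well the one level can stand in for the other in this class, not how accurate either is. For this step the rule yields -27.1 kcal/mol less 2.1 kcal/mol, that is -29.2 kcal/mol; the calculation at ωB97M-V/def2-TZVP has -28.6 kcal/mol; the difference, 0.6 kcal/mol, is inside the margin.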